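Student: What happens in this step between formaldehyde and an amino alcohol, and what does its barrier come to?

Tutor: Take the drawing and read off what sits at the reacting atoms: `[O:1]=[CH2:8].C[C:4](C)([NH2:5])[CH2:2]O>>O[CH2:2][CH2:8][OH:1].C[C:4](C)=[NH:5]`. In the amino alcohol, C4 bears two methyl groups and the amino nitrogen N5, and its neighbour C2 is a methylene group carrying a hydroxyl group. In formaldehyde, C8 bears two hydrogens and is double-bonded to O1. A class here gathers steps in which the same bonds change; in this step a carbon-carbon bond forms, a hydrogen-oxygen bond forms, a carbon-carbon bond breaks, a hydrogen-nitrogen bond breaks, a carbon-nitrogen single bond becomes a double bond and a carbon-oxygen double bond becomes a single bond; its fellow members are steps that start from two molecules, from a public data set, recomputed here. The sorting looks at the changing bonds and at which of them share an atom, at nothing beyond in the molecules; the members hold up to 10 non-hydrogen atoms.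

Now put the labels on those changes. C8-C2 forms, joining the formaldehyde carbon to the methylene carbon of the amino alcohol. C4-C2 breaks, which parts that methylene carbon from the carbon bearing the two methyl groups and the nitrogen. O1-H5 forms, and H5 is one of the two hydrogens drawn on N5, where N5-H5 breaks. C4-N5 rises to a double bond, and C8-O1 drops to a single bond. At the saddle point, the reacting atoms O1, C8, C2, C4, N5 and H5 form a ring of six atoms. One product is the diol `O[CH2:2][CH2:8][OH:1]`, new in its C8-C2 bond, with O1 now a hydroxyl oxygen bearing the former H5. The other is the imine of acetone, `C[C:4](C)=[NH:5]`, in which C4 bears two methyl groups and a double bond to N5, and N5 bears one hydrogen.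

The two barriers told here count from the separated molecules; in this class two molecules meet at the saddle point; all at B3LYP-D3(BJ)/def2-SVP, geometries and harmonic frequencies too, as ideal gases at 298.15 K and 1 atm each. From electronic to Gibbs free energy a barrier adds three changes: zero-point energy, thermal enthalpy, and entropy times minus the temperature. In free energy the barrier of this step reads 65.9 kcal/mol, in electronic energy 55.9 kcal/mol: they differ by the correction, +10.0 kcal/mol. +10.5 kcal/mol is the entropy term by itself: where two molecules moved and turned freely, one unit does so at the saddle point, and the rest has become vibration. 92 of this class's steps give a median correction of +11.3 kcal/mol; their middle four fifths span +9.6 kcal/mol to +12.6 kcal/mol; the step told here lies inside that range. A margin of 1.7 kcal/mol around the electronic barrier plus 11.3 kcal/mol took in at least four in five of these steps: keep it for a further step. Here: 55.9 kcal/mol plus 11.3 kcal/mol makes 67.2 kcal/mol, against 65.9 kcal/mol computed: 1.3 kcal/mol apart, inside the margin. For steps of this kind the more reliable ωB97M-V/def2-TZVP puts the electronic barrier about 10 kcal/mol higher than B3LYP-D3(BJ)/def2-SVP does, which would make it about 66 kcal/mol for this step.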